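Question: when the alkyne and the borane drawn below meet, which bonds change between which atoms, and how high is the barrier of the step?

The alkyne `Fc1ccc(C[C:5]#[CH:4])cc1` ends in C4, which bears one hydrogen and is triply bonded to C5. C5 bears a methylene group, and this group separates the triple bond from a benzene ring with a fluorine in the para position. The borane `C1CO[BH:7]O1` bears on B7 the hydrogen H7 and two oxygens. Its ring has five members: boron, two oxygens and two carbons. Neither molecule carries a formal charge as drawn. The product drawn is `Fc1ccc(C/[CH:5]=[CH:4]/[B:7]2OCCO2)cc1`. As drawn, from left to right, this step is a hydroboration of an alkyne by a free monomeric borane, boron and hydrogen adding to one side over four centres.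

Of the bonds drawn, two form and one breaks. C4-B7 forms at the alkyne carbon that bears the hydrogen, and this new bond joins the borane to the end of the chain. C5-H7 forms at the alkyne carbon that bears the methylene group. B7-H7 breaks, and H7 thereby passes from boron to carbon. C4-C5, a triple bond in the alkyne, is a double bond in the product. In the product, C4 bears boron and its own hydrogen, and C5 bears the former H7 and the methylene group. The double bond is drawn with boron and the methylene group trans. B7 has three neighbours again: C4 and the two ring oxygens.

In this class two molecules meet at the saddle point; level, geometries and harmonic frequencies: B3LYP-D3(BJ)/def2-SVP; ideal gases, 298.15 K, 1 atm each; barriers count from the separated molecules. To the electronic barrier are added the changes in zero-point energy and thermal enthalpy and the entropy term, which is minus the temperature times the change in entropy. This step's barrier goes from 30.1 kcal/mol in electronic energy to 42.8 kcal/mol in free energy: by +12.7 kcal/mol. +13.2 kcal/mol is the entropy term by itself: where two molecules moved and turned freely, one unit does so at the saddle point, and the rest has become vibration. A median correction of +12.8 kcal/mol comes from 126 counted steps of the class; the range +11.2 kcal/mol to +14.2 kcal/mol covers four of five; the step told here lies inside that range. A margin of 1.6 kcal/mol around the electronic barrier plus 12.8 kcal/mol took in at least four in five of these steps: keep it for a further step. This step's own sum, 42.9 kcal/mol, misses the computed 42.8 kcal/mol by 0.1 kcal/mol: inside the margin.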